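`CC[C:2]#[N+:4][CH2-:6].C/[N:3]=[CH:5]/CC(F)(F)F>>CC[C:2]1=[N:4][CH2:6][N:3](C)[C@@H:5]1CC(F)(F)F`

`CC[C:2]#[N+:4][CH2-:6].C/[N:3]=[CH:5]/CC(F)F>>CC[C:2]1=[N:4][CH2:6][N:3](C)[C@H:5]1CC(F)F`

The two reactions shown share their class: either one, taken from left to right as drawn, is a 1,3-dipolar cycloaddition of a nitrile ylide to an imine.

The left-hand side of the trifluoromethyl member and of the difluoromethyl member holds the same nitrile ylide: an ethyl group on C2, a formally positive N4 and a formally negative methylene carbon C6. Its partner on that side is an imine, with a methyl group on N3 and a double bond between N3 and C5. The right-hand side of each member is one neutral molecule with a five-membered ring. In that molecule C2-C5 is a new bond and C6-N3 is a new bond; the left-hand side has neither. C5-N3 drops to a single bond. The triple bond at the nitrile carbon of the ylide is gone, and a carbon-nitrogen double bond stands in the ring in its place. The one changed group is the end of the chain on C5: a trifluoromethyl group in the trifluoromethyl member, a difluoromethyl group in the difluoromethyl member. On both sides this group is bonded to a methylene carbon, and that methylene carbon is bonded to C5: the group stands two bonds away from C5.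

Structures are not part of the comparison: reactants and products are those of B3LYP-D3(BJ)/def2-SVP, and so are the harmonic frequencies; the level B3LYP-D3(BJ)/def2-SVP and the gas phase are common to the four reaction energies; which member has the lower, that is the more negative, reaction energy is said only for differences above 1.0 kcal/mol; for both members the reaction energy is taken between the separate, relaxed molecules of the two sides, right-hand side less left-hand side; the conditions behind a free energy are an ideal gas at 1 atm for each molecule, and 298.15 K; where two molecules become one, the free motion of two is traded for vibration in one, and the entropy so lost puts the reaction energy in free energy above the electronic one. In electronic energy the trifluoromethyl member shows a reaction energy of -63.1 kcal/mol, the difluoromethyl member one of -65.3 kcal/mol, so that the difluoromethyl member lies 2.2 kcal/mol lower. For the reaction energy in free energy the calculation returns -43.3 kcal/mol for the trifluoromethyl member and -45.2 kcal/mol for the difluoromethyl member; the difference comes to 1.9 kcal/mol, and the lower value belongs to the difluoromethyl member. The difluoromethyl member's reaction energy less the trifluoromethyl member's equals the energy of an exchange on paper, in which the difluoromethyl member's reaction runs forwards and the trifluoromethyl member's backwards. As the kind of energy changes, the trifluoromethyl member's reaction energy shifts by +19.8 kcal/mol, the difluoromethyl member's by +20.1 kcal/mol; the difference between the two changes by 0.3 kcal/mol, from -2.2 kcal/mol to -1.9 kcal/mol. For 41 counted pairs from 41 reactions of the class, signs aside, the median is 19.2 kcal/mol for a reaction energy's shift and 0.3 kcal/mol for a difference's change, and 0.5 kcal/mol bounds the change in eight pairs out of ten; a lower member can be named in electronic energy in 35 pairs: in free energy the same member is lower in 32, the other in none, and the call is too close in 3; this pair was itself counted for the class. If a further pair from the class is to be judged, the difference in electronic energy is kept as the estimate in free energy, with 0.5 kcal/mol either way covering eight cases out of ten; the ranking is kept in 32 of 35 ranked pairs; a difference changes by 0.3 kcal/mol in the median, a reaction energy on its own shifts by 19.2 kcal/mol: at least twice as much; the accuracy of the harmonic treatment is not what these counts test. The rule, applied to this pair, misses by 0.3 kcal/mol, within the 0.5 kcal/mol allowed; in electronic energy as in free energy, the lower reaction energy belongs to the difluoromethyl member.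

How often such an estimate holds was counted on some computed cases of the class; for further cases it may hold less often.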